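`C=C/[CH:3]=[CH:7]\[CH:2]=[CH:1]/[CH2:4]c1ccoc1>>C=C[CH2:3]/[CH:7]=[CH:2]\[CH:1]=[CH:4]\c1ccoc1`

`C=C/[CH:3]=[CH:7]\[CH:2]=[CH:1]/[CH2:4]COC>>C=C[CH2:3]/[CH:7]=[CH:2]\[CH:1]=[CH:4]\COC`

The two reactions drawn here belong to one class: read from left to right, each is a [1,5]-sigmatropic hydrogen shift.

The 3-furyl member and the methoxymethyl member share one conjugated triene chain: a terminal vinyl group stands on C3, C3 is double-bonded to C7, C7 is joined to C2, C2 is double-bonded to C1, and C1 is joined to the methylene carbon C4. Besides its bond to C1, C4 carries H4, a second hydrogen and one substituent. In both members the H4-C4 bond breaks and the H4-C3 bond forms. C4-C1 rises to a double bond and C2-C7 rises to a double bond; C1-C2 drops to a single bond and C7-C3 drops to a single bond. The one group that is changed is the substituent on C4, an atom that gives up its bond to H4. In the 3-furyl member it is a furan ring, attached through a ring carbon beta to the oxygen; in the methoxymethyl member it is a methylene carbon bearing a methoxy group. Each product is a conjugated diene with the group on its end carbon C4, which keeps one hydrogen. C3 is now a methylene carbon between C7 and the vinyl group.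

The numbers compared are barriers at B3LYP-D3(BJ)/def2-SVP in the gas phase; two barriers that lie 1.0 kcal/mol or less apart count as too close to call; both kinds of energy rest on the geometries computed at B3LYP-D3(BJ)/def2-SVP, and the harmonic frequencies are computed there too; for either member a barrier is the height above the reactant at its lowest located minimum; a zero-point-corrected energy holds the electronic energy and the zero-point energy of the harmonic vibrations. The barriers in electronic energy are 36.4 kcal/mol for the 3-furyl member and 38.3 kcal/mol for the methoxymethyl member; the gap is 1.9 kcal/mol, and the lower barrier is the 3-furyl member's. In the zero-point-corrected energy the barrier is 33.0 kcal/mol for the 3-furyl member and 34.8 kcal/mol for the methoxymethyl member: the 3-furyl member has the lower barrier, by 1.8 kcal/mol. From electronic energy to the zero-point-corrected energy the 3-furyl member's barrier moves by -3.4 kcal/mol and the methoxymethyl member's by -3.5 kcal/mol; taken as the methoxymethyl member's barrier less the 3-furyl member's, the gap is +1.9 kcal/mol in electronic energy and +1.8 kcal/mol in the zero-point-corrected energy, a move of 0.1 kcal/mol. Over 243 counted pairs, made of 139 reactions of this class, by size, the median move is 3.2 kcal/mol for a barrier and 0.1 kcal/mol for a gap, and eight gaps of ten move by 0.2 kcal/mol or less; of the 113 pairs whose gap is called in electronic energy, the order in the zero-point-corrected energy is the same in 110, the reverse in none and too close to call in 3; this pair is among those counted. When a further pair of the class is taken up, the gap in electronic energy carries over to the zero-point-corrected energy as it is, within 0.2 kcal/mol in eight cases of ten; the barriers themselves move at least twice as far: 3.2 kcal/mol in the median against 0.1 kcal/mol; these numbers leave aside how near the harmonic treatment comes to the truth. For this pair the gap's move is 0.1 kcal/mol: within the 0.2 kcal/mol that covers eight cases of ten; the pair's order holds: the 3-furyl member has the lower barrier in electronic energy and in the zero-point-corrected energy.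

How often such an estimate holds was counted on some computed cases of the class; for further cases it may hold less often.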